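Groups at the reacting atoms first, in `C[S@:5]([CH2:6][CH3:3])=[O:7]`: S5 carries a doubly drawn oxygen, O7, and is joined to C6 of an ethyl group, and C3, the terminal carbon of that ethyl group, carries H3. Whole step as drawn: `C[S@:5]([CH2:6][CH3:3])=[O:7]>>[CH2:3]=[CH2:6].C[S:5][OH:7]`. As drawn, from left to right, this step is a sulfoxide syn elimination. Left side: one molecule, ethyl methyl sulfoxide. Right side: two molecules, ethylene, `[CH2:3]=[CH2:6]`, and methanesulfenic acid, `C[S:5][OH:7]`. New on the product side is H3-O7, which puts the hydrogen from C3 on the oxygen. Gone are H3-C3 and C6-S5. C3-C6 rises to a double bond, the one in ethylene. The sulfur-oxygen link is drawn double on the left and single on the right. Apart from each other and S5, C3 and C6 carry only hydrogens. S5 is a stereocentre as drawn in the reactant. Energies, geometries and harmonic frequencies alike come from B3LYP-D3(BJ)/def2-SVP, gas phase; the class is one in which one molecule becomes two; the two reaction energies told here are taken between the separate, relaxed molecules of the two sides, as the product side's energy less the reactant side's; 298.15 K, every species an ideal gas at 1 atm. This step has an electronic reaction energy of 14.3 kcal/mol; in free energy it stands at 0.5 kcal/mol: a correction of -13.8 kcal/mol. One molecule ends as two, so vibration has turned into free motion: the entropy term alone comes to -11.6 kcal/mol; zero-point energy and thermal enthalpy make up the other -2.2 kcal/mol of the correction. Taking every class together, over 8,144 computed steps in which one molecule becomes two, none larger than 24 non-hydrogen atoms, around a median of -15.1 kcal/mol, four in five of the corrections lie from -17.1 kcal/mol to -13.3 kcal/mol; a step of an unknown class can go by this: take 15.1 kcal/mol off its electronic reaction energy, give or take 2.0 kcal/mol. The margin is too narrow for some kinds of splitting, though, which take off about 18 kcal/mol. Set apart as this class, 93 counted steps show a median correction of -15.5 kcal/mol, with -17.1 kcal/mol to -14.4 kcal/mol for four in five; this step lies over that range. For a further step of the class: take 15.5 kcal/mol off its electronic reaction energy to obtain the one in free energy; margin 1.6 kcal/mol, that range's farthest reach from its median; the two margins come from how far the corrections scatter; the error of the level itself is in neither. The coarser rule, worked on this step, gives -0.8 kcal/mol where the calculation has 0.5 kcal/mol: 1.3 kcal/mol apart, inside the coarser rule's margin of 2.0 kcal/mol. With the class's median instead, 14.3 kcal/mol less 15.5 kcal/mol makes -1.2 kcal/mol, 1.7 kcal/mol away from the computed 0.5 kcal/mol, outside the class's margin of 1.6 kcal/mol; the nearer estimate is the coarser one.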